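What stays the same in both reactions is the reacting core, so let us start there. Ethyl azide, `CCN=[N+]=[N-]`, meets a terminal alkyne that carries a methylene on its inner carbon. We write the 3-furyl member as `CC[N:7]=[N+:6]=[N-:4].c1cc(C[C:2]#[CH:3])co1>>CC[n:7]1[n:6][n:4][cH:3][c:2]1Cc1ccoc1` and the (methoxycarbonyl)methyl member as `CC[N:7]=[N+:6]=[N-:4].COC(=O)CC[C:2]#[CH:3]>>CC[n:7]1[n:6][n:4][cH:3][c:2]1CCC(=O)OC`. Reading the labels, N7 carries the ethyl group, N6 stands in the middle of the azide and N4 is its terminal nitrogen. C3 is the alkyne carbon that keeps its hydrogen, and C2 is the one bearing the methylene. Two bonds form in each member, N7-C2 and N4-C3, and the product holds a ring of five atoms.

Now the change. The methylene on C2 carries a 3-furyl group in one member and a (methoxycarbonyl)methyl group in the other. The varied group therefore stands on no atom that receives a new bond. It stands further off, with the methylene between it and C2. What can a change at that position do? Does it reach the barrier? Does it touch one new bond and leave the other alone? Does it shift the place where the step ends?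

We need energies for this. Unless something else is named, an energy here is an electronic energy at ωB97M-V/def2-TZVP on geometries from B3LYP-D3(BJ)/def2-SVP in the gas phase and a barrier is counted from the separated molecules. For the barrier, going from the (methoxycarbonyl)methyl member to the 3-furyl member lowers the barrier in electronic energy above the separated molecules at ωB97M-V/def2-TZVP//B3LYP-D3(BJ)/def2-SVP in the gas phase by 1.1 kcal/mol, from 19.2 kcal/mol to 18.1 kcal/mol.

Let us put the two transition states side by side on the board. The bond orders are of Wiberg's kind, in the IAO basis, at B3LYP-D3(BJ)/def2-SVP. As for the place of the saddle point along the path, the transition state is early in both members. The varied group is attached through the methylene to C2. The bond to ask about is then N7-C2, and then N4-C3 at the terminal carbon. How far has each come in each member, and how evenly do the two move? The two members are about the same in the mean share of their change in bond order that the two forming bonds have made, the share of its change in bond order that N7-C2 has made, the share of its change in bond order that N4-C3 has made and the synchronicity, all at the transition state.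

Within each member, which of the two new bonds has come further? At the transition state of the 3-furyl member, N4-C3 and N7-C2 are about equally far along, and at the transition state of the (methoxycarbonyl)methyl member, N4-C3 and N7-C2 are about equally far along.

Where does the step end? Both products carry the new ring, with the varied group still out on its methylene. The reaction energy in electronic energy between the separate, relaxed molecules of the two sides at ωB97M-V/def2-TZVP//B3LYP-D3(BJ)/def2-SVP in the gas phase for the (methoxycarbonyl)methyl member, -76.5 kcal/mol, and that for the 3-furyl member, -77.0 kcal/mol, are about the same.

We take one last look at the two barriers: the barrier in electronic energy above the separated molecules at B3LYP-D3(BJ)/def2-SVP in the gas phase for the (methoxycarbonyl)methyl member, 12.6 kcal/mol, and that for the 3-furyl member, 11.7 kcal/mol, are about the same.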